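`COC(=O)C[N+:3](=[CH2:6])[O-:7].N#CC[N:1]=[CH2:9]`

The bonds to be made are C6-N1 and O7-C9 in `COC(=O)C[N+:3](=[CH2:6])[O-:7].N#CC[N:1]=[CH2:9]>>COC(=O)C[N:3]1[CH2:6][N:1](CC#N)[CH2:9][O:7]1`. As drawn, from left to right, this step is a 1,3-dipolar cycloaddition of a nitrone to an imine. The drawing breaks no connection between two atoms: C6-N3 drops to a single bond and N1-C9 drops to a single bond, each giving up its second bond. On the left stands the nitrone. Its C6 is a methylene end, double-bonded to N3, which carries the formal positive charge, while O7, singly bonded to N3, carries the formal negative charge. The third substituent on N3 is a methylene carbon joined to a methyl ester group. Beside the nitrone stands the imine, in which C9 is a second methylene end, double-bonded to N1, and N1 bears a cyanomethyl group. The new bond at C6 goes to the nitrogen of the imine, and the new bond at O7 goes to its carbon. On the right stands one neutral molecule with neither formal charge left. Its saturated five-membered ring runs from N3 through C6, N1, C9 and O7 and back to N3, with the ester-bearing chain on N3 and the cyanomethyl group on N1. The comparison is of electronic energies in the gas phase; the two levels differ in how the energy is computed, not in the structures: the geometries are those of B3LYP-D3(BJ)/def2-SVP; reaction energies are differences between the separate, relaxed molecules of the two sides. This step's reaction energy reads -28.6 kcal/mol at B3LYP-D3(BJ)/def2-SVP and -30.2 kcal/mol at ωB97M-V/def2-TZVP: a shift of -1.6 kcal/mol. In this class, with 73 steps counted, the same change of level shifts the reaction energy by -2.9 kcal/mol in the median, by -5.4 kcal/mol to -1.5 kcal/mol in eight of ten; this step, not one of those counted, lies inside that span. As to a further step of the class, its reaction energy at B3LYP-D3(BJ)/def2-SVP less 2.9 kcal/mol stands for the one at ωB97M-V/def2-TZVP, usually to within 2.5 kcal/mol (how far that span reaches from its median); such a margin covers the move from one level to the other and says nothing of the error left at the second; the margin, 2.5 kcal/mol, is more than half of the median's 2.9 kcal/mol: the rule tells which way the reaction energy shifts rather than by how much. Applied to this step, the rule turns -28.6 kcal/mol into -31.5 kcal/mol (less 2.9 kcal/mol); the calculation at ωB97M-V/def2-TZVP has -30.2 kcal/mol; the difference, 1.3 kcal/mol, is inside the margin; if the 2.9 kcal/mol is left out, the gap comes to 1.6 kcal/mol.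

How often such an estimate holds was counted on some computed cases of the class; for further cases it may hold less often.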